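How high is the barrier of this step, when one and the same saddle point can be quoted as several different numbers?

Start with the drawing: `CO[C:7](=[CH2:8])[C:3](OC)=[CH2:1].c1coc([C:5](c2ccco2)=[S:4])c1>>CO[C:7]1=[C:3](OC)[CH2:1][S:4][C:5](c2ccco2)(c2ccco2)[CH2:8]1`. A methoxy group sits on C3 and another on C7, and these two carbons stand next to the methylene ends C1 and C8. On the other partner, C5 carries two furan rings and is double-bonded to S4. C8-C5 and C1-S4 are the new bonds. C7-C3 rises to a double bond, while C5-S4, C8-C7 and C3-C1 each drop to a single bond. The drawn product holds a six-membered ring with one sulfur atom in it. As drawn, from left to right, this step is a hetero-Diels-Alder reaction of a diene with a thiocarbonyl compound.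

Two questions are open. How high does the barrier stand in each kind of energy, and where does its count begin?

We need a convention before any number: here the level is ωB97M-V/def2-TZVP//B3LYP-D3(BJ)/def2-SVP in the gas phase, energies are told in electronic energy and a barrier is measured from the separated molecules, save where something else is named. The calculation arrives at a barrier of 15.3 kcal/mol in electronic energy above the separated molecules at ωB97M-V/def2-TZVP//B3LYP-D3(BJ)/def2-SVP in the gas phase. Let us now walk through the kinds of energy one at a time. Zero-point energy brings a barrier of 15.8 kcal/mol in electronic energy with zero-point energy above the separated molecules at ωB97M-V/def2-TZVP//B3LYP-D3(BJ)/def2-SVP in the gas phase. Enthalpy brings a barrier of 15.6 kcal/mol in enthalpy above the separated molecules at ωB97M-V/def2-TZVP//B3LYP-D3(BJ)/def2-SVP in the gas phase. Next comes free energy, with a barrier of 29.3 kcal/mol in free energy (harmonic, 1 atm) above the separated molecules at ωB97M-V/def2-TZVP//B3LYP-D3(BJ)/def2-SVP in the gas phase.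

The low vibrations can be handled differently. The treatment after Grimme gives each vibration an entropy between that of a harmonic oscillator and that of a free rotor, closer to the rotor the softer the vibration, while zero-point energy and enthalpy stay harmonic. That treatment yields a barrier of 30.1 kcal/mol in free energy (low modes after Grimme, 1 atm) above the separated molecules at ωB97M-V/def2-TZVP//B3LYP-D3(BJ)/def2-SVP in the gas phase. The standard state is the next thing to change. The harmonic treatment then has a barrier of 27.4 kcal/mol in free energy (harmonic, 1 M) above the separated molecules at ωB97M-V/def2-TZVP//B3LYP-D3(BJ)/def2-SVP in the gas phase, and the Grimme treatment has a barrier of 28.2 kcal/mol in free energy (low modes after Grimme, 1 M) above the separated molecules at ωB97M-V/def2-TZVP//B3LYP-D3(BJ)/def2-SVP in the gas phase.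

Until now, every count began at the separated molecules. Where else can it begin? The two partners can sit together in a complex, and that minimum stands at the reactant end of the path. With this zero, the calculation has a barrier of 20.1 kcal/mol in electronic energy above the complex of the two partners at ωB97M-V/def2-TZVP//B3LYP-D3(BJ)/def2-SVP in the gas phase. The same zero carries a barrier of 21.5 kcal/mol in free energy (low modes after Grimme, 1 atm) above the complex of the two partners at ωB97M-V/def2-TZVP//B3LYP-D3(BJ)/def2-SVP in the gas phase. How far apart do the two zeros lie? Counted from the complex of the two partners the barrier in electronic energy at B3LYP-D3(BJ)/def2-SVP in the gas phase is 6.2 kcal/mol higher than counted from the separated molecules. One caution: in a basis of this size each partner borrows the other's basis functions once the two are close, which lowers the complex and the transition state by a few kcal/mol against the separated molecules (basis-set superposition).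

Where does the step lead? The step has a reaction energy that comes to -20.4 kcal/mol in electronic energy between the minima at the two ends of the path at ωB97M-V/def2-TZVP//B3LYP-D3(BJ)/def2-SVP in the gas phase. The path shows a reaction energy that comes to -12.0 kcal/mol in electronic energy between the minima at the two ends of the path at B3LYP-D3(BJ)/def2-SVP in the gas phase.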